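Which bonds change in this step, and between which labelled atoms? In the drawing `[CH2:6]=[S+:8][O-:9].C[C:1]#[C:3]c1cccc(C#N)c1>>C[C:1]1=[C:3](c2cccc(C#N)c2)[O:9][S:8][CH2:6]1`, C1 carries a methyl group, C3 carries a phenyl ring with a cyano group in the meta position, and C6 is a methylene end doubly bonded to S8, with a formal positive charge on S8 and a formal negative charge on O9. As drawn, from left to right, this step is a 1,3-dipolar cycloaddition of a sulfine (a thiocarbonyl oxide) to an alkyne. In the sulfine `[CH2:6]=[S+:8][O-:9]`, C6, S8 and O9 form a chain of three atoms, and the reacting atoms are its two ends, C6 and O9. In the alkyne `C[C:1]#[C:3]c1cccc(C#N)c1`, the reacting atoms are C1 and C3, joined by a triple bond. Two bonds form: C6-C1 and O9-C3. C6-S8 drops to a single bond, and C1-C3 drops to a double bond. The product `C[C:1]1=[C:3](c2cccc(C#N)c2)[O:9][S:8][CH2:6]1` has a ring of five atoms in the order C1, C3, O9, S8, C6 and carries no formal charges. Nothing was optimised in a solvent model: the gas-phase geometries are kept, and the energy in such a model is computed on them as they are; the barriers told here are electronic energies, all at B3LYP-D3(BJ)/def2-SVP; barriers are heights above the separated molecules. For this step the calculation gives a barrier of 12.6 kcal/mol in the gas phase and of 13.7 kcal/mol in a conductor-like polarizable continuum model of acetonitrile: the change of medium shifts the barrier by +1.1 kcal/mol. Taking the 695 counted steps of the class together, eight of ten shifts lie from +1.5 kcal/mol to +4.2 kcal/mol, around a median of +3.1 kcal/mol; this step, itself counted, lies below that span. Where a further step of this class comes in, add 3.1 kcal/mol to the value in the gas phase, and the result estimates that step's barrier in the conductor-like model of acetonitrile; the margin on that is 1.6 kcal/mol (so far does the span reach from its median); the margin speaks of the shift alone and leaves open whether the continuum model is right; at 1.6 kcal/mol the margin is over half of the median's 3.1 kcal/mol: the rule says which way the barrier shifts rather than how far. With this step's own numbers the rule reads 12.6 kcal/mol plus 3.1 kcal/mol, or 15.7 kcal/mol, and the calculation in the conductor-like model of acetonitrile has 13.7 kcal/mol, so that 2.0 kcal/mol lies between the two, outside the margin; had nothing been added, only 1.1 kcal/mol would lie between the two: this step is served better without the rule. On the same geometries the more reliable ωB97M-V/def2-TZVP gives this step a gas-phase barrier of 23.4 kcal/mol.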